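`C[C:7](=[O:9])[C:8](c1ccccn1)=[C:3]=[O:6].C[C:1](C(F)(F)F)=[O:2]`

Two groups sit on C8 of the ketene `C[C:7](=[O:9])[C:8](=[C:3]=[O:6])c1ccccn1`: an acetyl group, whose carbonyl carbon is C7 and whose oxygen is O9, and a pyridine ring, joined through the ring carbon next to its nitrogen. C8 is also doubly bonded to the ketene carbon C3, which carries O6. The partner `C[C:1](=[O:2])C(F)(F)F` is a ketone: its carbonyl carbon C1 bears a methyl group and a trifluoromethyl group, and its oxygen is O2. The reaction as drawn is `C[C:7](=[O:9])[C:8](c1ccccn1)=[C:3]=[O:6].C[C:1](C(F)(F)F)=[O:2]>>C[C:7]1=[C:8](c2ccccn2)[C:3](=[O:6])[O:2][C@:1](C)(C(F)(F)F)[O:9]1`. The step drawn here, read from left to right, is a [4+2] cycloaddition of an alpha-oxoketene with a carbonyl compound to a 1,3-dioxin-4-one.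

The alpha-oxoketene supplies a chain of four atoms, O9, C7, C8 and C3, and the ketone supplies two atoms, C1 and O2. Two bonds form, and each joins one molecule to the other: in O9-C1 the acetyl oxygen binds the ketone carbon, and in C3-O2 the ketene carbon binds the ketone oxygen. Within the chain, O9-C7 drops to a single bond, C8-C3 drops to a single bond, and C7-C8 rises to a double bond. In the ketone, C1-O2 drops to a single bond. The pyridine ring, the two methyl groups and the trifluoromethyl group stay on the atoms that carried them, and the product holds every atom of both reactants. Its new ring is six-membered and runs through C7, C8, C3, O2, C1 and O9. Both ring oxygens are bonded to C1, which now bears four different groups, with one configuration drawn. C3 is now a ring carbonyl carbon bearing O6, and the new double bond carries the methyl group on C7 and the pyridine ring on C8.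

B3LYP-D3(BJ)/def2-SVP for energies, geometries and harmonic frequencies alike, ideal gases at 298.15 K and 1 atm each; in this class two molecules meet at the saddle point, and barriers count from the separated molecules. The Gibbs free energy of activation is the electronic barrier plus the changes in zero-point energy and thermal enthalpy, plus the entropy term, which is minus the temperature times the change in entropy. In electronic energy 4.1 kcal/mol, in free energy 19.2 kcal/mol: this reaction's correction comes to +15.1 kcal/mol. The entropy term alone comes to +14.5 kcal/mol: at the saddle point two molecules move as one unit, and free motion has turned into vibration. Over 66 counted reactions of the class: a median of +15.2 kcal/mol, +14.0 kcal/mol to +16.2 kcal/mol for four in five; here it lies inside that range. Among these reactions a correction of +15.2 kcal/mol brought the electronic barrier to the one in free energy, within a margin of 1.2 kcal/mol, in at least four cases in five. This reaction's own sum, 19.3 kcal/mol, misses the computed 19.2 kcal/mol by 0.1 kcal/mol: inside the margin.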